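The structures as drawn, `CO[C@@:7]12[CH:1]=[CH:5][C@@H:4]([O:9][C:2]1=O)[C:8](C(F)(F)F)=[CH:3]2>>CO[c:7]1[cH:1][cH:5][cH:4][c:8](C(F)(F)F)[cH:3]1.O=[C:2]=[O:9]`, put a methoxy group on C7 and a trifluoromethyl group on C8, and these are the two substituents that the carbon skeleton carries. As drawn, from left to right, this step is a retro-Diels-Alder loss of carbon dioxide from the bicyclic adduct of a 2-pyrone and an alkyne.

The reactant `CO[C@@:7]12[CH:1]=[CH:5][C@@H:4]([O:9][C:2]1=O)[C:8](C(F)(F)F)=[CH:3]2` is a bicyclic molecule whose two bridgehead atoms are C7 and C4. Three bridges run between them. One is C1 and C5, joined by a double bond, with C1 bonded to C7 and C5 bonded to C4. Another is C3 and C8, also joined by a double bond, with C3 bonded to C7 and C8 bonded to C4. The third is the lactone link, in which the carbonyl carbon C2 is bonded to C7 and the ring oxygen O9 is bonded to C4.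

C7 bears no hydrogen: its four neighbours are the methoxy oxygen, C1, C2 and C3. C4 bears one hydrogen, and its other neighbours are O9, C5 and C8. The methoxy group therefore stands directly on one of the two atoms where a bond breaks, and the trifluoromethyl group stands on a neighbour of the other. C1, C3 and C5 each bear one hydrogen.

Two bonds break in this step: C7-C2 and C4-O9. They differ in kind, the one joining carbon to carbon and the other joining carbon to oxygen. O9-C2 rises to a double bond, and C2, with O9 and its carbonyl oxygen, leaves as carbon dioxide, `O=C=O`.

The six carbons C7, C1, C5, C4, C8 and C3 stay in one ring, which in `CO[c:7]1[cH:1][cH:5][cH:4][c:8](C(F)(F)F)[cH:3]1` is a benzene ring. C7-C1, C7-C3, C5-C4 and C4-C8, drawn single in the reactant, gain double-bond character. C1-C5 and C3-C8, drawn double in the reactant, are now bonds of the benzene ring. Neither substituent departs: in the product C7 still carries the methoxy group and C8 the trifluoromethyl group, with C3 between them, and C4 keeps its hydrogen beside C8.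

At B3LYP-D3(BJ)/def2-SVP in the gas phase: electronic energies, counted from the minimum at the reactant end of the path; a bond's progress is the share made of its change in Wiberg bond order between the path's two ends. This step's barrier is 12.6 kcal/mol and its reaction energy -60.1 kcal/mol. The saddle point has C7-C2 at 1.83 Å (bond order 0.55) and C4-O9 at 1.83 Å (bond order 0.51). 39%: so far, on the mean, the two breaking bonds have come at the saddle point; over 372 steps of the class, computed alike, the median is 39%, and the middle eight tenths run from 36% to 41%: this step lies inside that span. Cut in two at their median reaction energy, -53.4 kcal/mol, these steps stand so: the more downhill half has its saddle points at a median of 39%, the other half at 39%: within a point of each other: in this class the two halves do not part; this step is of the more downhill half. Three classes computed alike, in the order of their median reaction energies, each with that median and with the median of how far the bonds have come at its saddle points: this step's own class, 372 steps: -53.4 kcal/mol, 39%; 66 steps of the kind a 1,3-dipolar cycloaddition of a diazo compound to an imine: -14.9 kcal/mol, 37%; 113 steps of the kind a loss of dihydrogen from a cyclohexa-1,4-diene to an arene: -2.4 kcal/mol, 48%. In 0 of every 100 steps of this step's class the bond that stands in C7-C2's place is further along at the saddle point than the one in C4-O9's, in 83 the other way round; in 17 the two are level or no call can be made; for this step no call can be made. In this step's class the bonds have come within 3 points of the class's median in eight of ten or more of the steps: so much to allow for on a next step of the class.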